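Here is the problem as it is set. We are given the step `N[N:8](O)[CH2:9][CH:6]=[C:4]=[O:2]>>N[N:8](O)[C:4](=[O:2])[CH:6]=[CH2:9]`, in which one molecule rearranges into one molecule. Energies are given in electronic energy at B3LYP-D3/TZVP in the gas phase, unless something else is named, and a barrier is counted from the reactant as the data set optimised it on its own. Bond orders and charges are ours, at B3LYP-D3(BJ)/def2-SVP on the geometries of the RGD1 data set; the energies are that set's own, at B3LYP-D3/TZVP; the set assigned the saddle point to this reaction with a trained classifier, and it reports no path followed from it at a DFT level. The data set lists this step in the opposite direction: the side told here as the reactant is the one that it lists as the product, and the barrier told here is counted from the data set's own energies of the saddle point and of that side. What are the barrier and the reaction energy of this step?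

Let us read the structures. In the reactant `N[N:8](O)[CH2:9][CH:6]=[C:4]=[O:2]`, the nitrogen N8 carries an amino group, a hydroxy group and the methylene carbon C9. C9 is bonded to C6, and C6 is drawn with a double bond to C4, which in turn is drawn with a double bond to O2. In the product `N[N:8](O)[C:4](=[O:2])[CH:6]=[CH2:9]`, N8 keeps its amino and hydroxy groups and is bonded to C4. So N8-C9 breaks and N8-C4 forms. Between the two drawings C6-C9 rises to a double bond and C4-C6 drops to a single bond. The atoms N8, C9, C6 and C4 make up a ring of four at the saddle point, and nitrogen changes places across a chain of three carbons.

Now, what would we say from the structures alone? We have a blind forecast to lean on. The forecaster reasoned that C4 should be strongly electrophilic and easy for the lone pair on nitrogen to reach, so it expected the new bond to be advanced at the saddle point. The forecaster thought that the bond from nitrogen to the methylene carbon would be the costly one to stretch inside so small a ring, and it expected that bond to be clearly lengthened. On the energy, the forecaster argued that the product should be much more stable than the reactant, and it reasoned that this would pull the barrier below what a four-centre shift of a saturated bond would otherwise demand.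

How long are the two bonds to nitrogen at the saddle point? The calculation gives lengths of 1.96 Å for N8-C9 and 1.60 Å for N8-C4 at the transition state. On the breaking bond: the forecast of 2.05 Å for N8-C9 is 0.09 Å longer than the calculated value and counts as a hit. On the forming bond: the forecast of 1.85 Å for N8-C4 is 0.25 Å longer than the calculated value.

How far has each bond changed? We need a measure for that: the charges are IAO charges and the bond orders are of Wiberg's kind, in the IAO basis, at B3LYP-D3(BJ)/def2-SVP on the data set's geometries. With it the calculation gives an N8-C9 bond order of 0.53 at the transition state and an N8-C4 bond order of 0.75. In shares of the whole change, N8-C9 has made 47% of its change in bond order, and N8-C4 has made 64% of its change in bond order. For the pair, on average the two forming and breaking bonds stand at 56% of their change in bond order, and the transition state is central.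

What of the carbon chain and the oxygen? The calculation gives a C6-C9 bond order of 1.31 at the transition state and a C4-C6 bond order of 1.34. For the bond to oxygen it gives a C4-O2 bond order of 1.73. The charges in the ring come out as 0.37 e on C4, 0.10 e on N8 and -0.10 e on C9.

How high is the climb? For this four-membered saddle point the calculation gives a 46.5 kcal/mol barrier in electronic energy at B3LYP-D3/TZVP in the gas phase (above the reactant as the data set optimised it on its own). On the barrier: the blind forecast of 34.0 kcal/mol for the barrier in electronic energy at B3LYP-D3/TZVP in the gas phase (above the reactant as the data set optimised it on its own) lies 12.5 kcal/mol under the calculated value.

Where does the product stand? The calculation gives a -13.4 kcal/mol reaction energy in electronic energy at B3LYP-D3/TZVP in the gas phase (between the molecules of the two sides, each as the data set optimised it on its own). For the way back it gives a 60.0 kcal/mol reverse barrier in electronic energy at B3LYP-D3/TZVP in the gas phase (above the product as the data set optimised it on its own).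

The answer: a barrier of 46.5 kcal/mol in electronic energy at B3LYP-D3/TZVP in the gas phase (above the reactant as the data set optimised it on its own); a reaction energy of -13.4 kcal/mol in electronic energy at B3LYP-D3/TZVP in the gas phase (between the molecules of the two sides, each as the data set optimised it on its own).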